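`C[C@]1(C=O)C[C@:4]2(C)[N:9]=[CH:6][C@H:2]1[N:8]=[N:5]2>>C[C@]1(C=O)C[C:4](C)=[N:9][CH:6]=[CH:2]1.[N:8]#[N:5]`

`COC(=O)[C@@:4]12C[C@](C)(C=O)[C@@H:2]([CH:6]=[N:9]1)[N:8]=[N:5]2>>COC(=O)[C:4]1=[N:9][CH:6]=[CH:2][C@@](C)(C=O)C1.[N:8]#[N:5]`

As drawn, from left to right, either reaction is a retro-Diels-Alder loss of dinitrogen from the bridged adduct of an azine and an alkene or allene.

The methyl member and the methoxycarbonyl member differ at one position, the group on C4: a methyl group in the one, and in the other a methoxycarbonyl group joined to C4 through its carbonyl carbon. Each reactant is a bridged bicycle with C4 and C2 as its bridgeheads. Three two-atom bridges link them: N5 and N8, joined by a double bond; N9 and C6, joined by a double bond; and a methylene group bonded to C4 with a quaternary carbon bonded to C2. That quaternary carbon bears a methyl group and a formyl group in both members. The varied group stands directly on a reacting atom, the bridgehead C4. Two bonds break, C4-N5 and N8-C2, and the N5-N8 double bond becomes the triple bond of dinitrogen. No bond forms between atoms that were apart. In the remaining ring, C4-N9 rises to a double bond, C6-N9 drops to a single bond and C2-C6 rises to a double bond. The product beside dinitrogen is a six-membered ring holding one nitrogen atom, with the methylene group and the quaternary carbon as ring members. The varied group remains on C4, which is now a carbon of the imine double bond.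

For either member a barrier is the height above the reactant at its lowest located minimum; no structure is optimised anew for the other kind of energy: geometries and harmonic frequencies are those of B3LYP-D3(BJ)/def2-SVP; gaps of 1.0 kcal/mol or less are left uncalled; the numbers compared are barriers at B3LYP-D3(BJ)/def2-SVP in the gas phase; the zero-point-corrected energy is the electronic energy plus the zero-point energy of the harmonic vibrations.

For the methyl member the barrier in electronic energy is 6.9 kcal/mol, for the methoxycarbonyl member it is 5.8 kcal/mol; the methoxycarbonyl member's is the lower by 1.1 kcal/mol.

In the zero-point-corrected energy the barrier is 5.0 kcal/mol for the methyl member and 4.2 kcal/mol for the methoxycarbonyl member, a gap of 0.8 kcal/mol: too close to call.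

From electronic energy to the zero-point-corrected energy the methyl member's barrier moves by -1.9 kcal/mol and the methoxycarbonyl member's by -1.6 kcal/mol; the gap between the two, counted as the methoxycarbonyl member's barrier less the methyl member's, changes from -1.1 kcal/mol to -0.8 kcal/mol, by 0.3 kcal/mol.

Among 416 counted pairs that 385 reactions of the class form, a gap moves by 0.1 kcal/mol in the median where a barrier moves by 1.9 kcal/mol (sizes alone), and by 0.1 kcal/mol or less in eight pairs of ten; taken over the 71 pairs whose gap is called in electronic energy: the same order in the zero-point-corrected energy in 59, the other order in none, too close to call in 12; this pair is one of those counted.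

Should a further pair of this class come up, the gap in the zero-point-corrected energy is estimated as the gap in electronic energy, plus or minus 0.1 kcal/mol in eight cases of ten; against a gap's 0.1 kcal/mol, a barrier's own median move is 1.9 kcal/mol: twice as much or more; how true the harmonic treatment is lies outside these numbers.

Worked on this pair: a move of 0.3 kcal/mol, beyond the allowance of 0.1 kcal/mol; the order of the two is called in electronic energy and too close to call in the zero-point-corrected energy.

How often such an estimate holds was counted on some computed cases of the class; for further cases it may hold less often.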